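Bonds to make and break in `c1ccc(C[C:8]#[CH:7])nc1.C[S:3][OH:6]>>C[S@@:3](/[CH:7]=[CH:8]/Cc1ccccn1)=[O:6]`: C8-H6 and C7-S3 form, O6-H6 breaks. The step drawn here, read from left to right, is a syn addition of a sulfenic acid to an alkyne over five centres, giving the vinyl sulfoxide. The alkyne, `c1ccc(C[C:8]#[CH:7])nc1`, has C7 and C8 as the two carbons of its triple bond. C7 is the terminal carbon and carries one hydrogen, and C8 carries a methylene group. That methylene group links C8 to a six-membered pyridine ring, at the ring carbon next to the ring nitrogen. The other molecule, `C[S:3][OH:6]`, is a sulfenic acid: S3 carries a methyl group and is singly bonded to O6, and O6 carries H6. In the vinyl sulfoxide, `C[S@@:3](/[CH:7]=[CH:8]/Cc1ccccn1)=[O:6]`, C8-C7 drops to a double bond. C7 now bears S3 and its own hydrogen, and C8 bears the former H6 and the methylene group. S3 now bears the methyl group, C7 and O6, with the sulfur-oxygen bond drawn double and O6 bearing no hydrogen. The drawing puts S3 and H6 on the same side of the new double bond, with S3 and the methylene group on opposite sides, and it gives S3 one definite configuration. In this class two molecules meet at the saddle point; its barriers here are measured from the separated molecules, at B3LYP-D3(BJ)/def2-SVP, on that level's own geometries and harmonic frequencies, each gas ideal at 1 atm, 298.15 K. Three terms lead from the electronic barrier to the free energy of activation: zero-point energy, thermal enthalpy, and minus the temperature times the entropy, each as a change. This step shows 10.8 kcal/mol as electronic barrier and 21.4 kcal/mol in free energy, hence a correction of +10.6 kcal/mol. The entropy term alone comes to +12.5 kcal/mol: at the saddle point two molecules move as one unit, and free motion has turned into vibration. Four in five of 338 counted steps of the class show a correction from +9.4 kcal/mol to +12.2 kcal/mol, median +10.7 kcal/mol; this step's correction lies inside that range. On a further step of the class add 10.7 kcal/mol to the electronic barrier and keep a margin of 1.5 kcal/mol: that held in at least four of five counted steps. This step's own sum, 21.5 kcal/mol, misses the computed 21.4 kcal/mol by 0.1 kcal/mol: inside the margin.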